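Start with the bonds you have to make and break in `C[C:2](C)=[C:8](O)/[N:6]=[C:1](\C)N>>C[C:2]1(C)[N:6]2[C:8]1(O)[C:1]2(C)N`: nothing drawn breaks outright, and C8-C1 and C2-N6 are the new bonds.

The class of this step gathers steps that start from one molecule, drawn from a public data set and recomputed alike, in each of which, as here, a carbon-carbon bond forms, a carbon-nitrogen bond forms, a carbon-carbon double bond becomes a single bond and a carbon-nitrogen double bond becomes a single bond. For the class it counts which bonds change and which of them share an atom, nothing else in the molecule; no member has more than 9 non-hydrogen atoms.

What is the reactant? It is an open chain. C2 bears two methyl groups and carries a double bond to C8, and C8 bears a hydroxyl group. C8 is joined to N6 by a single bond, so the two double bonds stand one on each side of that link. N6 carries the second double bond, to C1, and C1 bears a methyl group and an amino group.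

What becomes of those double bonds? C8-C2 drops to a single bond. C1-N6 drops to a single bond. At the saddle point the reacting atoms form a ring of four atoms.

And the product? It is a bicyclic molecule built from two three-membered rings, one of C2, C8 and N6, the other of C1, C8 and N6, fused at the edge between C8 and N6. N6 is now bonded to three ring carbons, and C8 to three ring atoms and its hydroxyl group.

Counted from the minimum at the reactant end of the path: electronic energies, gas phase, geometries from B3LYP-D3(BJ)/def2-SVP throughout. Between M06-2X/def2-TZVP and ωB97M-V/def2-TZVP this step's barrier moves by -0.5 kcal/mol: from 74.0 kcal/mol to 73.5 kcal/mol. The class's own record, 91 steps computed alike: a median move of -1.3 kcal/mol, eight of ten from -2.8 kcal/mol to +0.5 kcal/mol: this step lies inside that span. Here the allowance outweighs the class's median move, -1.3 kcal/mol; what carries over to a next step computed alike is the barrier at M06-2X/def2-TZVP plus the class's median, with an allowance of 1.8 kcal/mol, as an estimate of the barrier at ωB97M-V/def2-TZVP: eight of ten or more of the counted steps lay inside. Taken as it is, this step's barrier at M06-2X/def2-TZVP misses the one at ωB97M-V/def2-TZVP by 0.5 kcal/mol; adding the median gives 72.7 kcal/mol and leaves 0.8 kcal/mol: within the allowance; on this step the median added makes the miss larger, not smaller. The 91 steps counted include this step.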